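What does this step do to its two molecules, atom by atom, and what does the calculation say about its two sides?

Let us begin with the drawing: `O=C1CC[N+:9](=[CH2:4])[N-:6]1.O=C(C(F)(F)F)[CH:7]=[CH2:1]>>O=C1CC[N:9]2[CH2:4][C@H:7](C(=O)C(F)(F)F)[CH2:1][N:6]12`. The step drawn here, read from left to right, is a 1,3-dipolar cycloaddition of an azomethine imine to an alkene.

On the left stand two molecules. The azomethine imine `[CH2:4]=[N+:9]1CCC(=O)[N-:6]1` is a five-membered ring with two adjacent nitrogen atoms. N9 carries the positive formal charge and, outside the ring, a methylene group, C4, joined to it by a double bond. N6 carries the negative formal charge and stands next to the ring carbonyl group. The alkene `[CH2:1]=[CH:7]C(=O)C(F)(F)F` has a trifluoroacetyl group on C7, which also bears one hydrogen, and its other end, C1, is a methylene end. C7 and C1 are joined by a double bond.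

On the right stands one molecule, `O=C1CC[N:9]2[CH2:4][C@H:7](C(=O)C(F)(F)F)[CH2:1][N:6]12`, and it has no formal charges. Two bonds are new in it: C4-C7 forms, and N6-C1 forms. Each joins an end of the azomethine imine to an end of the alkene. C4-N9 drops to a single bond, and C7-C1 drops to a single bond. The atoms N9, C4, C7, C1 and N6 make up a new five-membered ring, which shares the nitrogen-nitrogen bond with the original ring. C7, with its trifluoroacetyl group, is drawn as a stereocentre of one defined configuration.

In this class two molecules become one; a reaction energy here is the product side's energy less the reactant side's, taken between the separate, relaxed molecules of the two sides; the geometries, the harmonic frequencies and the energies all come from one level, B3LYP-D3(BJ)/def2-SVP in the gas phase. This step's reaction energy is -41.7 kcal/mol in electronic energy and -36.7 kcal/mol with zero-point energy: a correction of +5.0 kcal/mol. Zero-point energy is what vibrations hold even at absolute zero; where two molecules join, part of their translation and rotation turns into new vibrations, which add to the product side's zero-point energy. Class aside, over 22,029 computed steps in which two molecules become one, none larger than 28 non-hydrogen atoms, the corrections centre on a median of +4.5 kcal/mol, with four in five between +3.4 kcal/mol and +5.6 kcal/mol; so a step of no known class is estimated by its electronic reaction energy plus 4.5 kcal/mol, with 1.1 kcal/mol as the margin. That count is mostly of cycloadditions, though, and a whole class of any kind can lie outside its margin. Set apart as this class, 238 counted steps show a median correction of +4.7 kcal/mol, with +4.3 kcal/mol to +5.1 kcal/mol for four in five; the step told here stands inside that range. To estimate the reaction energy with zero-point energy of a further step of this class, add 4.7 kcal/mol to its electronic reaction energy and allow 0.4 kcal/mol (how far that range reaches from its median); such a margin covers the correction alone and says nothing of how accurate either reaction energy is. Worked on this step, the rule by the count of molecules gives -37.2 kcal/mol; computed: -36.7 kcal/mol; 0.5 kcal/mol apart, inside the count's margin of 1.1 kcal/mol. By the class's median, -41.7 kcal/mol plus 4.7 kcal/mol, the estimate for this step is -37.0 kcal/mol: a gap of 0.3 kcal/mol to the computed -36.7 kcal/mol, inside the class's margin of 0.4 kcal/mol; here the class's rule comes nearer.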